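Faced with `FC(F)(F)c1ccc([N+:10]#[C-:8])cc1.Cl[c:2]1[n:11][n:4][c:5](Cl)[n:3][n:7]1>>FC(F)(F)c1ccc([N:10]=[C:8]2[C@:2]3(Cl)[N:11]=[N:4][C@@:5]2(Cl)[N:3]=[N:7]3)cc1`, the forecaster judged the ring very poor in electrons. The step drawn here, read from left to right, is a [4+1] cycloaddition of an isocyanide to a 1,2,4,5-tetrazine. Partner A is `[C-:8]#[N+:10]c1ccc(C(F)(F)F)cc1`, which bears C8 and N10, and partner B is `Cl[c:2]1[n:11][n:4][c:5](Cl)[n:3][n:7]1`, which bears C2, N3, N4, C5, N7 and N11.

The drawn product has C8 bonded to both C2 and C5, so the two bonds C8-C2 and C8-C5 form. On the product side, C8 carries a double bond to N10, each chlorine stays on its ring carbon, and N7-N3 and N4-N11 are each drawn double.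

From these structures the forecaster reasoned that the two chlorine atoms would lower the empty orbitals of the ring and make C2 and C5 good electrophiles. It expected the lone pair of C8 to push into the ring during the opening part of the approach. The forecaster thought that the trifluoromethyl group would make partner A less nucleophilic and add to the barrier. It mistook the geometry at C8 for bent, though C8 is the terminal atom of a linear isocyanide group, and argued that such a bend would keep that carbon from approaching both ring carbons equally. The lone pair would then engage one ring carbon first, while the empty orbital of C8 would begin to accept density at the other. The forecaster concluded that the transition state would be asynchronous, with C8-C2 clearly shorter than C8-C5. Both bonds should stay well beyond a normal single bond, since two bonds would be forming to one small atom and the ring would have to pucker to reach the cage. The forecaster judged that the cage product would release only moderate energy, and that the transition state would sit midway along the path. It guessed a value for the barrier as well.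

The calculation locates a saddle point with a single imaginary frequency of 305i cm-1. The two forming bonds are the place to begin. On the C2 side, the optimised structure has C8-C2 measuring 2.05 Å at the transition state, set against C8-C2 measuring 1.56 Å at the product end of the path. The blind forecast of 2.15 Å for C8-C2 at the transition state came out 0.10 Å too long, which counts as a hit. On the C5 side, the same structure has C8-C5 measuring 2.02 Å, set against C8-C5 measuring 1.58 Å at the product end of the path. The blind forecast of 2.50 Å for C8-C5 at the transition state came out 0.48 Å too long. The imaginary mode divides the motion between them: C8-C2 makes up 46% of the stretching of the two forming bonds in the imaginary mode, and C8-C5 makes up 54% of the stretching of the two forming bonds in the imaginary mode.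

The electronic side of the question comes next, and for it by bond order is meant the Wiberg bond order in the IAO basis, by charge the IAO charge, at B3LYP-D3(BJ)/def2-SVP. At the saddle point the calculation finds a C8-C2 bond order of 0.36 at the transition state and a C8-C5 bond order of 0.38. C8-C2 stands at 42% of its change in bond order, and C8-C5 stands at 45% of its change in bond order. The two forming bonds have made 43% of their change in bond order on average, with a synchronicity of 0.96 at the transition state. At the transition state, C8-C5 and C8-C2 are about equally far along. Among the remaining bonds, the structure shows an N7-N3 bond order of 1.59 at the transition state, an N4-N11 bond order of 1.59 and a C8-N10 bond order of 2.45. As for the position of the saddle point along the path, the blind forecast that the transition state would be central holds: the transition state is central.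

Charge passes between the molecules on the way to this point: partner A has given up 0.23 e of charge at the transition state, and partner B has taken up 0.23 e of charge at the transition state. In the frontier orbitals of the separated molecules, the gap from the HOMO of partner B to the LUMO of partner A at B3LYP-D3(BJ)/def2-SVP, 5.3 eV, is larger than the gap from the HOMO of partner A to the LUMO of partner B at B3LYP-D3(BJ)/def2-SVP, 4.0 eV.

The energies remain. What follows is electronic energy at ωB97M-V/def2-TZVP on geometries from B3LYP-D3(BJ)/def2-SVP in the gas phase, with each barrier counted from the separated molecules, wherever nothing else is named. In the split between the two molecules, the 0.1 kcal/mol of electronic energy to distort partner A, the 30.7 kcal/mol of electronic energy to distort partner B and the electronic interaction energy of -19.5 kcal/mol between them add up to the barrier of 11.3 kcal/mol in electronic energy above the separated molecules at B3LYP-D3(BJ)/def2-SVP in the gas phase. Across the whole step, the calculation arrives at a reaction energy of -6.4 kcal/mol between the separate, relaxed molecules of the two sides, in electronic energy at ωB97M-V/def2-TZVP//B3LYP-D3(BJ)/def2-SVP in the gas phase. Turning to a continuum medium, at B3LYP-D3(BJ)/def2-SVP, in electronic energy, the SMD (solvation model based on density) continuum model of acetonitrile in place of the gas phase moves the barrier, counted from the separated molecules, by 0.9 kcal/mol: the two values count as about the same. In the toluene case, at B3LYP-D3(BJ)/def2-SVP, in electronic energy, the SMD (solvation model based on density) continuum model of toluene in place of the gas phase raises the barrier, counted from the separated molecules, by 1.5 kcal/mol.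

The height of the barrier across methods, on a shared geometry, is the last question. One set of structures, the saddle point and the minima on both sides as optimised at B3LYP-D3(BJ)/def2-SVP, gives a barrier in electronic energy above the separated molecules in the gas phase of 11.3 kcal/mol at B3LYP-D3(BJ)/def2-SVP, 5.7 kcal/mol at PBE0-D3(BJ)/def2-SVP, 8.4 kcal/mol at PBE0-D3(BJ)/def2-TZVP, 16.5 kcal/mol at ωB97X-D/def2-TZVP and 15.1 kcal/mol at ωB97M-V/def2-TZVP. The blind forecast of 21.0 kcal/mol for the barrier in electronic energy above the separated molecules at ωB97M-V/def2-TZVP//B3LYP-D3(BJ)/def2-SVP in the gas phase came out 5.9 kcal/mol too high.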